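The step as drawn is `FC(F)(F)c1ccc(CC[S@@H+:9][SiH2-:6])cc1>>FC(F)(F)c1ccc(CC[S:9][SiH3:6])cc1`.

Start with the left-hand structure. S9 has three neighbours: H9, Si6 and a methylene carbon. That methylene carbon opens a two-carbon chain, and the chain ends on a benzene ring. A trifluoromethyl group stands para to the chain on that ring. S9 carries a formal positive charge. Si6 carries a formal negative charge and has three neighbours: S9 and two hydrogens of its own. So the two charged atoms sit next to each other, and the hydrogen H9 sits on the positive one.

Now the right-hand structure. S9 has two neighbours, Si6 has four, and both formal charges are gone. The new Si6-H9 bond forms and the S9-H9 bond breaks. S9 stays attached to Si6 in both drawings. The chain, the ring and the trifluoromethyl group hold none of the bonds on which the step turns.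

As drawn, from left to right, this step is a shift of a hydrogen from sulfur to silicon in the Lewis adduct of a silylene with a single thiol molecule, the second half of the insertion into the S-H bond, computed in the gas phase. The path runs in one stage.

To follow H9 from S9 to Si6, each point of the path needs an energy and the state of the two bonds to H9. What follows is electronic energy at B3LYP-D3(BJ)/def2-SVP in the gas phase, with each barrier counted from the minimum at the reactant end of the path, wherever nothing else is named. Throughout, bond orders are Wiberg bond orders in the IAO basis.

How far does H9 stand from Si6 and from S9 near the start of the path's active stretch?

2% of the way along the stretch of the path in which the bonds change, the electronic energy at B3LYP-D3(BJ)/def2-SVP in the gas phase lies 8.6 kcal/mol above the minimum at the reactant end of the path; Si6-H9 measures 2.31 Å (bond order 0.05), S9-H9 measures 1.37 Å (0.92).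

The atoms to look at next are the same three: H9 between S9 and Si6. What do Si6-H9 and S9-H9 look like at the midpoint of that stretch?

50% of the way along that stretch, the energy lies at 13.7 kcal/mol; Si6-H9 measures 1.75 Å (bond order 0.41), S9-H9 measures 1.52 Å (0.57).

The point at 50% of that stretch is not the path's end: its energy stands 59.5 kcal/mol above the minimum at the product end of the path. The step as a whole comes with a reaction energy of -45.8 kcal/mol at B3LYP-D3(BJ)/def2-SVP in the gas phase, in electronic energy, between the minima at the two ends of the path.

Where, along the stretch, does the transition state lie?

The transition state lies at 58% of the stretch of the path in which the bonds change.

How high does that saddle point stand?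

The calculation finds a 14.0 kcal/mol barrier at B3LYP-D3(BJ)/def2-SVP in the gas phase, in electronic energy, above the minimum at the reactant end of the path. Beside it stands a 17.9 kcal/mol barrier at ωB97M-V/def2-TZVP//B3LYP-D3(BJ)/def2-SVP in the gas phase, in electronic energy, above the minimum at the reactant end of the path.

What remains is the state of Si6-H9 and S9-H9 at the transition state, judged by bond order. How much of their change has happened there?

The two forming and breaking bonds have made 54% of their change in bond order at the transition state, on average: by that measure (under 40% early, over 60% late) it is central; where it lies on the way, in per cent of the stretch, is another measure.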